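`FC(F)/[C:9](=[O+:2]/[O-:8])[CH:5](F)F`

What sits at the reacting atoms? C9 carries two difluoromethyl groups and a double bond to O2, and O2 is bonded to O8. C5 is the carbon of one of those groups: it holds two fluorines and H5. The reaction as drawn is `FC(F)/[C:9](=[O+:2]/[O-:8])[CH:5](F)F>>FC(F)[C:9]([O:2][OH:8])=[C:5](F)F`.

As drawn, from left to right, this step is a 1,4-shift of a hydrogen from the syn alkyl group of a carbonyl oxide to its end oxygen.

What is each molecule? On the left stands the carbonyl oxide `[O-:8][O+:2]=[C:9](C(F)F)[CH:5](F)F`, with a formal positive charge on O2 and a formal negative charge on O8. On the right stands `[OH:8][O:2][C:9](=[C:5](F)F)C(F)F`, an alkene without formal charges, in which O2, O8 and H5 make up a hydroperoxy group on C9.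

Which bonds are new and which are gone? H5 passes from C5 to O8: the H5-C5 bond breaks and the H5-O8 bond forms. C5-C9 rises to a double bond, and C9-O2 drops to a single bond.

Both levels are run on one set of geometries, from B3LYP-D3(BJ)/def2-SVP; a reaction energy is the difference between the reactant and the product, each at its lowest located minimum; all energies are electronic energies in the gas phase. This step's reaction energy is -28.8 kcal/mol at M06-2X/def2-TZVP and -27.5 kcal/mol at ωB97M-V/def2-TZVP; that is a shift of +1.3 kcal/mol. In this class, with 62 steps counted, the same change of level shifts the reaction energy by +1.7 kcal/mol in the median, by +1.3 kcal/mol to +2.2 kcal/mol in eight of ten; this step is among those counted and lies at the lower end of that span. For a further step of this class, the reaction energy at ωB97M-V/def2-TZVP is estimated as the one at M06-2X/def2-TZVP plus 1.7 kcal/mol, allowing 0.5 kcal/mol (how far the span above reaches from its median); such a margin covers the move from one level to the other and says nothing of the error left at the second. For this step the rule yields -28.8 kcal/mol plus 1.7 kcal/mol, that is -27.1 kcal/mol; the calculation at ωB97M-V/def2-TZVP has -27.5 kcal/mol; 0.4 kcal/mol apart, inside the margin.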